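`COC(=O)[C:7](/[CH:4]=[CH:9]/C1CC1)=[N+:5]=[N-:1]`

Start with what sits on the reacting atoms. C7 carries a methyl ester group and the diazo unit, N5 and then N1, with N1 as the terminal nitrogen. As drawn, N5 bears the formal plus charge and N1 the formal minus charge. C7 is also joined to C4, a plain alkene CH, and C4 is double-bonded to C9, the other alkene CH, which bears a cyclopropyl group. So the chain runs C9, C4, C7, N5, N1, and the two ends of that chain are the atoms to watch. The step as drawn is `COC(=O)[C:7](/[CH:4]=[CH:9]/C1CC1)=[N+:5]=[N-:1]>>COC(=O)[C:7]1=[CH:4][C@@H:9](C2CC2)[N:1]=[N:5]1`. As drawn, from left to right, this step is a 1,5-electrocyclisation of a vinyldiazo compound to a 3H-pyrazole.

Reading the two sides against each other, C9-N1 forms, and this new bond closes the ring. C9-C4 and C7-N5 drop to single bonds and C4-C7 rises to a double bond. The drawn product holds a five-membered ring with two nitrogens side by side, and it carries no formal charges. The ester group stays on C7 and the cyclopropyl group stays on C9, which now also holds N1 and a hydrogen. For anyone planning to make this ring, the structures leave open the height of the climb, the place of the transition state on the path and the way the bonds move.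

The level is B3LYP-D3(BJ)/def2-SVP in the gas phase and the energies are given in electronic energy, unless something else is named; a barrier is counted from the minimum at the reactant end of the path. Bond orders are Wiberg bond orders in the IAO basis.

The gap to look at is the one between C9 and N1. At 24% of the stretch of the path in which the bonds change the electronic energy at B3LYP-D3(BJ)/def2-SVP in the gas phase is 24.4 kcal/mol above the minimum at the reactant end of the path, with C9-N1 at 2.39 Å (bond order 0.22).

How high is the climb at its top? The calculation has a barrier in electronic energy above the minimum at the reactant end of the path at B3LYP-D3(BJ)/def2-SVP in the gas phase that comes to 28.1 kcal/mol. Beside it stands a barrier in electronic energy above the minimum at the reactant end of the path at ωB97M-V/def2-TZVP//B3LYP-D3(BJ)/def2-SVP in the gas phase that comes to 28.2 kcal/mol.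

Where does the transition state lie? The transition state comes at 47% of the stretch of the path in which the bonds change, and judged by how far the bond changes have come, the transition state is central.

At what point of the stretch is C9-N1 midway through its change? C9-N1 reaches half of its change at 52% of the stretch of the path in which the bonds change.

In how many stages do the bonds change? Along the path the bonds change in one stage.

Now look again at C9 and N1, on the product side of the transition state. At 76% of the stretch of the path in which the bonds change the electronic energy at B3LYP-D3(BJ)/def2-SVP in the gas phase is 21.6 kcal/mol above the minimum at the reactant end of the path, with C9-N1 at 1.82 Å (bond order 0.78).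

The point at 76% of that stretch is not the path's end: its energy stands 19.0 kcal/mol above the minimum at the product end of the path. The step carries a 2.6 kcal/mol reaction energy in electronic energy between the minima at the two ends of the path at B3LYP-D3(BJ)/def2-SVP in the gas phase. On the same geometries the more reliable ωB97M-V/def2-TZVP gives this step a reaction energy of -5.9 kcal/mol. In electronic energy the path therefore ends below its start, not above.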